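What has to happen to the bonds in `O=[C:8]([CH:7]=[N+:6]=[N-:4])[CH2:1]CC(F)(F)F>>[N:4]#[N:6].O=[C:8]=[CH:7][CH2:1]CC(F)(F)F`?

The step drawn here, read from left to right, is a Wolff rearrangement.

One bond forms and two break: C1-C7 forms, C1-C8 breaks and C7-N6 breaks. Two further bonds change their order in the same step: C8-C7 rises to a double bond and N6-N4 rises to a triple bond.

Now look at the atoms that carry these bonds in the one molecule on the left, `[N-:4]=[N+:6]=[CH:7][C:8](=O)[CH2:1]CC(F)(F)F`. C8 is a carbonyl carbon: it has a double bond to oxygen, and its two other bonds run to C7 and C1. C7 carries one hydrogen and is bonded to C8 on one side and to N6 on the other, with a double bond to N6 as drawn. N6 bears the formal positive charge and the terminal atom N4 bears the formal negative charge, so C7, N6 and N4 make up a diazo group on the carbonyl carbon. C1 is a methylene carbon with two hydrogens. Its remaining bond runs to a second methylene group, and that group holds the trifluoromethyl group. None of the bonds in this tail changes.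

On the right stand two molecules. N4 and N6 make up dinitrogen, `N#N`, with no formal charge on either atom. The other molecule, `O=[C:8]=[CH:7][CH2:1]CC(F)(F)F`, is a ketene: C8 has double bonds to the oxygen and to C7 and carries nothing else, while C7 keeps its hydrogen and bears the new bond to C1.

Both barriers count from the reactant at its lowest located minimum, at B3LYP-D3(BJ)/def2-SVP in the gas phase, with geometries and harmonic frequencies of that level; in this class one molecule passes through the saddle point.

Vibrations keep half a quantum each even at absolute zero: the zero-point energy; its change on the way to the saddle point goes into the barrier.

The barrier goes from 44.9 kcal/mol in electronic energy to 41.4 kcal/mol with zero-point energy: by -3.5 kcal/mol.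

Four in five of 104 counted reactions of the class show a correction from -3.9 kcal/mol to -3.3 kcal/mol, median -3.6 kcal/mol.

A margin of 0.3 kcal/mol around the electronic barrier less 3.6 kcal/mol took in at least four in five of these reactions: keep it for a further reaction.

For this reaction the median correction gives 41.3 kcal/mol, the computed barrier 41.4 kcal/mol: a gap of 0.1 kcal/mol, inside the margin. On the same geometries the more reliable ωB97M-V/def2-TZVP gives this step an electronic barrier of 34.8 kcal/mol.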